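Begin with the ring of atoms in which the bonds change, and to find it, read the reaction as drawn with me: `CO/[CH:9]=[CH:3]/[CH:1]=[CH2:6].Clc1ccccc1[CH:5]=[O:7]>>CO[C@H:9]1[CH:3]=[CH:1][CH2:6][C@@H:5](c2ccccc2Cl)[O:7]1`.

As drawn, from left to right, this step is a hetero-Diels-Alder reaction of a diene with a heterodienophile.

Now follow the labels. C6 is the methylene end of the chain, and C9, at the other end, carries the methoxy group. C5 is the carbonyl carbon, with the chlorine-bearing benzene ring on it, and O7 is its oxygen. Which bonds must form? C6-C5 forms, and C9-O7 forms. Within the chain, C3-C9 drops to a single bond, C6-C1 drops to a single bond and C1-C3 rises to a double bond, while C5-O7 drops to a single bond. So which atoms make up the ring at the saddle point? You have C9, C3, C1, C6, C5 and O7, a ring of six reacting atoms, and the transition state is endo.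

The saddle point and the minima on both sides were optimised at B3LYP-D3(BJ)/def2-SVP, and every other level you meet today is a single point on those geometries. That leaves you two questions. How high is the barrier at each level? And how far apart do the levels lie on this one saddle point?

You need the convention before any energy: the level is B3LYP-D3(BJ)/def2-SVP in the gas phase, the energies are given in electronic energy and a barrier is counted from the separated molecules, unless something else is named.

At the geometry's own level, the calculation gives a barrier of 11.5 kcal/mol in electronic energy above the separated molecules at B3LYP-D3(BJ)/def2-SVP in the gas phase. What if you keep the basis set and change the functional? You get a barrier of 9.2 kcal/mol in electronic energy above the separated molecules at PBE0-D3(BJ)/def2-SVP//B3LYP-D3(BJ)/def2-SVP in the gas phase. Change both names in the next single point, and you have a barrier of 13.7 kcal/mol in electronic energy above the separated molecules at M06-2X/6-31G(d)//B3LYP-D3(BJ)/def2-SVP in the gas phase. Another functional and another basis set bring a barrier of 16.1 kcal/mol in electronic energy above the separated molecules at ωB97X-D/6-311+G(d,p)//B3LYP-D3(BJ)/def2-SVP in the gas phase. With that functional kept and the basis set changed, you read a barrier of 17.9 kcal/mol in electronic energy above the separated molecules at ωB97X-D/def2-TZVP//B3LYP-D3(BJ)/def2-SVP in the gas phase. Keep this basis set and change the functional again, and the calculation has a barrier of 15.8 kcal/mol in electronic energy above the separated molecules at ωB97M-V/def2-TZVP//B3LYP-D3(BJ)/def2-SVP in the gas phase.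

What about the two ends of the step? Take the levels in the same order. The geometry's own level has a reaction energy of -24.1 kcal/mol in electronic energy between the separate, relaxed molecules of the two sides at B3LYP-D3(BJ)/def2-SVP in the gas phase. Next stands a reaction energy of -32.3 kcal/mol in electronic energy between the separate, relaxed molecules of the two sides at PBE0-D3(BJ)/def2-SVP//B3LYP-D3(BJ)/def2-SVP in the gas phase. The third entry is a reaction energy of -31.1 kcal/mol in electronic energy between the separate, relaxed molecules of the two sides at M06-2X/6-31G(d)//B3LYP-D3(BJ)/def2-SVP in the gas phase. After it you find a reaction energy of -24.6 kcal/mol in electronic energy between the separate, relaxed molecules of the two sides at ωB97X-D/6-311+G(d,p)//B3LYP-D3(BJ)/def2-SVP in the gas phase. Then comes a reaction energy of -22.9 kcal/mol in electronic energy between the separate, relaxed molecules of the two sides at ωB97X-D/def2-TZVP//B3LYP-D3(BJ)/def2-SVP in the gas phase. The last entry is a reaction energy of -26.1 kcal/mol in electronic energy between the separate, relaxed molecules of the two sides at ωB97M-V/def2-TZVP//B3LYP-D3(BJ)/def2-SVP in the gas phase.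

Back to the barrier, and now set each single point against the geometry's own level. How large is each shift? With B3LYP-D3(BJ)/def2-SVP as the reference, PBE0-D3(BJ)/def2-SVP//B3LYP-D3(BJ)/def2-SVP gives a barrier, counted from the separated molecules, that is 2.3 kcal/mol lower, in electronic energy in the gas phase. Next, with B3LYP-D3(BJ)/def2-SVP as the reference, M06-2X/6-31G(d)//B3LYP-D3(BJ)/def2-SVP gives a barrier, counted from the separated molecules, that is 2.2 kcal/mol higher, in electronic energy in the gas phase. Turn the page of your notes, and with B3LYP-D3(BJ)/def2-SVP as the reference, ωB97X-D/6-311+G(d,p)//B3LYP-D3(BJ)/def2-SVP gives a barrier, counted from the separated molecules, that is 4.6 kcal/mol higher, in electronic energy in the gas phase. Then, with B3LYP-D3(BJ)/def2-SVP as the reference, ωB97X-D/def2-TZVP//B3LYP-D3(BJ)/def2-SVP gives a barrier, counted from the separated molecules, that is 6.4 kcal/mol higher, in electronic energy in the gas phase. And for the last of them, with B3LYP-D3(BJ)/def2-SVP as the reference, ωB97M-V/def2-TZVP//B3LYP-D3(BJ)/def2-SVP gives a barrier, counted from the separated molecules, that is 4.3 kcal/mol higher, in electronic energy in the gas phase.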